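What could be known before any calculation? The forecaster had the drawn structures, the bonds that change, the method and the medium. It had no energy and no geometry. The reactant is `[H]/[N:2]=[C:3](/NO)[CH:5](C)[CH2:6][NH2:9]`, and the products are `C/[CH:5]=[C:3](/NO)[NH2:2]` and `[NH:9]=[CH2:6]`.

What must happen can be read off these drawings. H9 sits on the amine nitrogen N9 at one end of the chain, and the imine nitrogen N2 stands at the other end. Between them lie C3, C5 and C6. N9-H9 breaks and N2-H9 forms. C5-C6 breaks, which cuts the chain into two molecules. Counting N2, C3, C5, C6, N9 and H9 gives a ring of six reacting atoms.

How high would such a step be? The forecaster reasoned that the substituents would help somewhat. It thought that the imine nitrogen would accept the hydrogen readily, and that the methyl group on C5 should support the developing alkene. The forecaster argued that a strong carbon-carbon bond would have to be stretched a great deal within a cyclic array, so the barrier should still be high for a step of this kind.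

Where along the way would the saddle point lie? The forecaster reasoned that the step should cost energy overall, so the transition state was expected past the midpoint. It expected the carbon-carbon bond to be stretched beyond a normal single bond. It also expected the hydrogen to have moved somewhat beyond the middle of its transfer from the amine nitrogen.

Now the calculation. The geometry is the thing to ask about at the outset. The starting structure has N9-H9 at 1.02 Å at the reactant end of the path and C5-C6 at 1.56 Å. The calculation gives 1.31 Å for N2-H9 and 1.30 Å for N9-H9 and 2.29 Å for C5-C6 at the transition state. On the position of the hydrogen between its two nitrogens, N2-H9 at the transition state, 1.31 Å, and N9-H9, 1.30 Å, are about the same.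

Lengths alone do not tell how much bonding remains, and a second measure is needed. For what comes next, charges are IAO charges and bond orders are Wiberg bond orders in the IAO basis, at B3LYP-D3(BJ)/def2-SVP. By that measure the calculation gives N2-H9 with a bond order of 0.43 at the transition state and N9-H9 with a bond order of 0.46. For the bond that cuts the chain it gives C5-C6 with a bond order of 0.34. How far has each bond come? N2-H9 has covered 50% of the way to its product bond order, and N9-H9 has covered 52% of the way to its product bond order. C5-C6 has covered 65% of the way to its product bond order. On average the three forming and breaking bonds stand at 56% of their change in bond order. Is there any pause along the way? According to the calculation, the path runs in one stage.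

Does charge build up on the atoms of the ring? At the carbon that keeps the methyl group the calculation gives C5 with a charge of -0.14 e at the reactant end of the path and C5 with a charge of -0.23 e at the transition state. The migrating hydrogen is found as H9 with a charge of 0.22 e at the reactant end of the path and H9 with a charge of 0.23 e at the transition state.

Only now does the energy come into question, and its convention has to be fixed: barriers are counted from the minimum at the reactant end of the path; unless something else is named they are given in electronic energy, in the gas phase, at ωB97M-V/def2-TZVP//B3LYP-D3(BJ)/def2-SVP. The calculation gives a barrier of 51.9 kcal/mol in electronic energy above the minimum at the reactant end of the path at ωB97M-V/def2-TZVP//B3LYP-D3(BJ)/def2-SVP in the gas phase. For the whole step it gives a reaction energy of 26.8 kcal/mol in electronic energy between the minima at the two ends of the path at ωB97M-V/def2-TZVP//B3LYP-D3(BJ)/def2-SVP in the gas phase.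

That leaves the four items one by one. On the bond from the amine nitrogen to the hydrogen: the blind forecast of 1.35 Å for N9-H9 at the transition state came out 0.05 Å too long, which counts as a hit. On the carbon-carbon bond: the forecast of 2.15 Å for C5-C6 came out 0.14 Å too short, which counts as a hit. On the place of the saddle point: the blind forecast that the transition state would be late does not hold: the transition state is central. On the height of the step: the blind forecast of 44.0 kcal/mol for the barrier in electronic energy above the minimum at the reactant end of the path at ωB97M-V/def2-TZVP//B3LYP-D3(BJ)/def2-SVP in the gas phase came out 7.9 kcal/mol too low.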